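`CC(C)(C)[CH:6]=[N+:3]=[N-:2].c1coc([C:9]#[CH:4])n1`

What does one swap on C9 do to the barrier of this ring closure? Let us put the first member on the board: `CC(C)(C)[CH:6]=[N+:3]=[N-:2].c1coc([C:9]#[CH:4])n1>>CC(C)(C)[C@H:6]1[N:3]=[N:2][CH:4]=[C:9]1c1ncco1`. Its two molecules are `CC(C)(C)[CH:6]=[N+:3]=[N-:2]` and the alkyne `c1coc([C:9]#[CH:4])n1`. The second member is drawn the same way: `CC(C)(C)[CH:6]=[N+:3]=[N-:2].C1COC([C:9]#[CH:4])O1>>CC(C)(C)[C@H:6]1[N:3]=[N:2][CH:4]=[C:9]1C1OCCO1`, with the alkyne `C1COC([C:9]#[CH:4])O1`.

We read the atoms off. C6 carries the tert-butyl group and a hydrogen and is bonded to N3, and N3 is bonded to the terminal N2. C9 and C4 are the two alkyne carbons: C4 carries a hydrogen, and C9 carries the group we have changed. Two bonds form, C6-C9 and N2-C4, and the drawn product holds a ring of five atoms: C6, N3, N2, C4 and C9. C6-N3 drops to a single bond, and C9-C4 ends as a double bond.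

Now the change itself. In one member C9 bears an oxazol-2-yl ring, joined through the carbon that stands between its oxygen and its nitrogen. In the other it bears a 1,3-dioxolan-2-yl ring, joined through the carbon that stands between two oxygens. Everything else is identical. The change sits directly on C9, an atom that gains a bond in this step, and C4, at the other new bond, is its neighbour. Does the barrier respond? And if it does, do the two members differ at C6-C9, at N2-C4, at both, or at neither?

For the energies, the level is ωB97M-V/def2-TZVP//B3LYP-D3(BJ)/def2-SVP in the gas phase, the energies are given in electronic energy and a barrier is counted from the complex of the two partners, unless something else is named. Across the pair, from the oxazol-2-yl member to the 1,3-dioxolan-2-yl member the barrier in electronic energy above the complex of the two partners at ωB97M-V/def2-TZVP//B3LYP-D3(BJ)/def2-SVP in the gas phase goes up by 1.3 kcal/mol, from 15.5 kcal/mol to 16.8 kcal/mol.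

We put the two transition states side by side. We take C6-C9 at the changed carbon, then N2-C4, and ask how far each has come in each member. The bond orders are of Wiberg's kind, in the IAO basis, at B3LYP-D3(BJ)/def2-SVP. Where does each saddle point sit on its path? The transition state is early in both members. And the two bonds, and how evenly they change? Set next to each other, the two members are about the same in the mean share of their change in bond order that the two forming bonds have made, the share of its change in bond order that C6-C9 has made, the share of its change in bond order that N2-C4 has made and the synchronicity, all at the transition state.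

We follow the path on to its end, the closed ring in each member. The reaction energy in electronic energy between the minima at the two ends of the path at ωB97M-V/def2-TZVP//B3LYP-D3(BJ)/def2-SVP in the gas phase for the oxazol-2-yl member, -56.6 kcal/mol, and that for the 1,3-dioxolan-2-yl member, -56.5 kcal/mol, are about the same.

One last pair of barriers remains to set beside the pair we began with. The oxazol-2-yl member has a barrier for the oxazol-2-yl member of 14.1 kcal/mol in electronic energy above the complex of the two partners at B3LYP-D3(BJ)/def2-SVP in the gas phase. The 1,3-dioxolan-2-yl member has a barrier for the 1,3-dioxolan-2-yl member of 14.8 kcal/mol in electronic energy above the complex of the two partners at B3LYP-D3(BJ)/def2-SVP in the gas phase.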